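The bonds to be made in `COC(OC)[C:7](=[C:6]=[O:8])[C:3](C)=[O:4].[CH2:1]=[O:9]>>COC(OC)[C:7]1=[C:3](C)[O:4][CH2:1][O:9][C:6]1=[O:8]` are two, O4-C1 and C6-O9, and each of them joins one reactant to the other. As drawn, from left to right, this step is a [4+2] cycloaddition of an alpha-oxoketene with a carbonyl compound to a 1,3-dioxin-4-one.

The alpha-oxoketene `COC(OC)[C:7](=[C:6]=[O:8])[C:3](C)=[O:4]` holds its reacting atoms in one chain. O4 is doubly bonded to C3, C3 is singly bonded to C7, C7 is doubly bonded to C6, and C6 is doubly bonded to O8. The chain O4, C3, C7, C6 has O4 and C6 as its two ends, and these are the atoms that take up the new bonds. The other reactant, `[CH2:1]=[O:9]`, is formaldehyde: C1 is a methylene carbon doubly bonded to O9, and it carries two hydrogens and no other group.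

Now the groups at these atoms, as drawn. C3 bears a methyl group, so O4 and C3 belong to an acetyl group attached to C7. C7 bears, beside C3 and C6, a dimethoxymethyl group: one carbon with a hydrogen and two methoxy groups on it, standing directly next to C7. C6 has two neighbours in the reactant, C7 and O8, and bears no substituent of its own.

The product `COC(OC)[C:7]1=[C:3](C)[O:4][CH2:1][O:9][C:6]1=[O:8]` contains a six-membered ring with two oxygens in it, and these two oxygens are linked through a methylene carbon. Going round that ring from C7, the atoms are C3, O4, C1, O9 and C6, and then C7 again. O4-C1 forms and C6-O9 forms, and those are the two new bonds of the ring. C3-C7 rises to a double bond. O4-C3 drops to a single bond. C7-C6 drops to a single bond. C1-O9 drops to a single bond.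

No bond between two atoms is lost outright, and the product contains every atom of the two reactants. In the product, C6 carries O8 as a carbonyl group and O9 as a ring oxygen, which makes it the carbon of a cyclic ester. C3 carries the methyl group and O4, and C7 carries the dimethoxymethyl group, unchanged as drawn. C1 stands between O4 and O9 with its two hydrogens.

Counted from the complex of the two partners, the energies are electronic, at B3LYP-D3(BJ)/def2-SVP in the gas phase; how far a bond has come is measured by the share made of its change in Wiberg bond order from end to end of the path. This step's barrier is 10.0 kcal/mol and its reaction energy -23.6 kcal/mol. At the saddle point O4-C1 measures 2.00 Å (bond order 0.29) and C6-O9 measures 2.05 Å (bond order 0.23). 26%: so far, on the mean, the two forming bonds have come at the saddle point; over 136 steps of the class, computed alike, the median is 24%, and the middle eight tenths run from 19% to 32%: this step lies inside that span. Up to a reaction energy of -22.6 kcal/mol, their median, these steps make up the more downhill half, with saddle points at a median of 22%; the other half at 27%: in this class the bonds have come less far at the saddle points of the more downhill steps; this step is of the more downhill half. Three classes, computed alike and ordered by their median reaction energies, each with that median and, behind it, the median of how far the bonds have come at its saddle points: a reduction of a carbonyl group by a borane (hydride from boron to carbon), 143 steps: -41.0 kcal/mol, 31%; this step's class, 136 steps: -22.6 kcal/mol, 24%; an electrocyclic ring opening of a cyclobutene, 210 steps: -9.5 kcal/mol, 45%. On a next step of this step's class allow for 8 points to either side of the class's median: eight of ten or more of its steps lie within that; less far the more downhill that next step is.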